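Note to self: start with the drawing, `CO[C:7](=[CH2:1])[O:2][CH2:9]/[CH:3]=[CH:6]/C1OCCO1`. C7 carries three things: a methoxy group, O2, and a double bond to the methylene end C1. O2 leads on to the methylene carbon C9, C9 is joined to C3, and C3 sits on a trans double bond to C6. C6 bears the dioxolane ring, a five-membered ring with two oxygens, attached through the ring carbon between those oxygens. C1 and C9 carry only hydrogens besides their chain neighbours. So C1 and C6 are the two ends of a chain of six atoms: C1, C7, O2, C9, C3, C6.

The whole change is `CO[C:7](=[CH2:1])[O:2][CH2:9]/[CH:3]=[CH:6]/C1OCCO1>>CO[C:7]([CH2:1][C@@H:6](C1OCCO1)[CH:3]=[CH2:9])=[O:2]`. C1-C6 forms and O2-C9 breaks. C7-O2 rises to a double bond, C1-C7 drops to a single bond, C9-C3 rises to a double bond and C3-C6 drops to a single bond. The methoxy-bearing carbon ends up in an ester group, and C6 ends up holding a vinyl group, the dioxolane ring and the methylene chain to that ester.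

Both paths change exactly these bonds through a ring of six reacting atoms, and they go by two names: chair and boat.

From the structures alone the forecaster reasoned that this was an open-chain case, with no ring or tether constraining the shift. It thought that no group at C1 or C9 would trouble the chair. The forecaster judged that the dioxolanyl group on C6 would not tip the balance. The boat should suffer eclipsing across the ring, and it should gain nothing in return. The forecaster expected that the chair path would have the lower barrier, by a margin typical of an unconstrained open-chain system.

Energies are given in electronic energy at ωB97M-V/def2-TZVP//B3LYP-D3(BJ)/def2-SVP in the gas phase, unless something else is named, and a barrier is counted from the reactant at its lowest located minimum. The blind forecast that the chair path would have the lower barrier holds: the barrier in electronic energy above the reactant at its lowest located minimum at ωB97M-V/def2-TZVP//B3LYP-D3(BJ)/def2-SVP in the gas phase on the boat path, 26.5 kcal/mol, is higher than that on the chair path, 24.5 kcal/mol. As for the size of that gap, the blind forecast of 5.0 kcal/mol for the gap by which the chair path would lie below the other, both barriers taken in electronic energy above the reactant at its lowest located minimum at ωB97M-V/def2-TZVP//B3LYP-D3(BJ)/def2-SVP in the gas phase, came out 3.0 kcal/mol too large. In the calculation, the chair path is favoured over the boat path, of the paths computed, and the barrier in electronic energy above the reactant at its lowest located minimum at ωB97M-V/def2-TZVP//B3LYP-D3(BJ)/def2-SVP in the gas phase of the boat path lies 2.0 kcal/mol above that of the chair path. At the product end, the reaction energy in electronic energy between the separate, relaxed molecules of the two sides at ωB97M-V/def2-TZVP//B3LYP-D3(BJ)/def2-SVP in the gas phase on the chair path, -37.7 kcal/mol, and that on the boat path, -37.7 kcal/mol, are about the same.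

Next, the transition states themselves. The bond orders are of Wiberg's kind, in the IAO basis, at B3LYP-D3(BJ)/def2-SVP. The transition state is early in both paths. Looking at the bonds that form and break, the two paths are about the same in the mean share of their change in bond order that the two forming and breaking bonds have made and the share of its change in bond order that C1-C6 has made, all at the transition state.

The bond to look at next is O2-C9. The share of its change in bond order that O2-C9 has made at the chair transition state, 44%, is smaller than that at the boat transition state, 52%. Within the boat, O2-C9 is further along than C1-C6 at the boat transition state. One number remains for the balance between the changing bonds, the synchronicity: the synchronicity at the chair transition state, 0.73, is larger than that at the boat transition state, 0.63.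

A final comparison of the two barriers: the barrier in electronic energy above the reactant at its lowest located minimum at B3LYP-D3(BJ)/def2-SVP in the gas phase on the chair path, 19.8 kcal/mol, and that on the boat path, 19.8 kcal/mol, are about the same.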